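The question is which bonds change in the step `O=[N+]([O-])c1ccc([C:2]#[N+:6][CH2-:8])cc1.FC(F)(F)[C:4]#[CH:3]>>O=[N+]([O-])c1ccc([C:2]2=[N:6][CH2:8][CH:3]=[C:4]2C(F)(F)F)cc1` and how high its barrier is.

The ring of reacting atoms at the saddle point has five atoms: C2, N6, C8, C3 and C4. Three of them come from `O=[N+]([O-])c1ccc([C:2]#[N+:6][CH2-:8])cc1`. There C2 carries the benzene ring with the nitro group at the opposite position, a triple bond joins C2 to N6, and a single bond joins N6 to the methylene end C8. N6 bears a formal plus charge and C8 a formal minus charge. The other two atoms come from the alkyne `FC(F)(F)[C:4]#[CH:3]`: C3 is the terminal carbon with its hydrogen, C4 carries the trifluoromethyl group, and a triple bond joins them.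

The chain C2, N6, C8 has two ends, and the alkyne offers two carbons. The product `O=[N+]([O-])c1ccc([C:2]2=[N:6][CH2:8][CH:3]=[C:4]2C(F)(F)F)cc1` shows how they pair up: C2 is bonded to C4, and C8 is bonded to C3. The carbon with the benzene ring thus meets the carbon with the trifluoromethyl group, and the methylene carbon meets the terminal carbon. The product is a five-membered ring as drawn. Going round it from C2, one meets a double bond to N6, a single bond to C8, a single bond to C3, a double bond to C4 and a single bond back to C2.

Two bonds form: C2-C4 and C8-C3. C2-N6 goes from triple to double as drawn, and so does C4-C3. C8-N6 is drawn as a single bond on both sides. The formal charges on N6 and C8 are absent from the product as drawn, while the nitro group keeps its own. No hydrogen moves: C3 keeps its hydrogen and C8 keeps its two. C2 keeps the benzene ring and C4 keeps the trifluoromethyl group, so these two groups end up on neighbouring ring atoms.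

What remains is the height of the barrier.

No structure was relaxed in a solvent: each number there rests on single points at the gas-phase geometries and is set against the gas phase; energies are electronic, at B3LYP-D3(BJ)/def2-SVP, the barrier counted from the complex of the two partners; 0.5 kcal/mol or less counts as about the same.

The calculation gives a barrier of 3.6 kcal/mol in the gas phase for the step that closes this ring.

In the conductor-like model acetonitrile raises the barrier by 0.5 kcal/mol and toluene raises it by 0.3 kcal/mol: both count as about the same as in the gas phase.

In SMD acetonitrile raises the barrier by 0.4 kcal/mol and toluene raises it by 0.2 kcal/mol: both count as about the same as in the gas phase.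

The conductor-like model and SMD lie within 0.5 kcal/mol of each other in the barrier, for each solvent.

The charges are IAO charges.

The labelled atoms are, as drawn, C2 the carbon bearing the benzene ring, N6 the nitrogen, C8 the methylene carbon, and C3 and C4 the two carbons of the alkyne; at them C2-C4 and C8-C3 form, C2-N6 and C4-C3 go from triple to double, and C8-N6 is drawn single on both sides.

At the transition state the labelled atoms bear about as much charge, signs aside, as at the reactant end of the path.

Take 100 steps computed alike whose labelled atoms bear about as much charge, signs aside, at the transition state: acetonitrile in the conductor-like model lowers the barrier in 51 of them, leaves it about the same in 33 and raises it in 16; this step is among the 33 with about the same barrier; in SMD acetonitrile leaves this step's barrier about the same.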